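Which bonds does the step below make, between which labelled atoms, and what does its reaction energy come to? In `CC[N:4]=[N+:5]=[N-:1].CCOC(=O)C[C:9]#[CH:8]>>CCOC(=O)C[c:9]1[n:4](CC)[n:5][n:1][cH:8]1`, the azide nitrogen N4 carries an ethyl group, and the alkyne carbon C9 carries a methylene group that links it to an ethyl ester, while the other alkyne carbon, C8, carries a hydrogen. The step drawn here, read from left to right, is a 1,3-dipolar cycloaddition of an azide to an alkyne.

The left side holds two separate molecules. One is ethyl azide, `CC[N:4]=[N+:5]=[N-:1]`, an open chain of the three nitrogens N4, N5 and N1, drawn with a positive charge on N5 and a negative charge on N1. The other is an ethyl ester with a terminal alkyne, `CCOC(=O)C[C:9]#[CH:8]`, in which C9 and C8 share a triple bond. The right side holds one molecule, the triazole `CCOC(=O)C[c:9]1[n:4](CC)[n:5][n:1][cH:8]1`, whose ring has five atoms: three nitrogens and two carbons. Two bonds are new on this side. N4-C9 forms between the ethyl-bearing end of the azide chain and the alkyne carbon with the methylene group. N1-C8 forms between the negatively charged end of the chain and the alkyne carbon with the hydrogen. No drawn bond breaks. C9-C8, a triple bond on the left, is a ring bond on the right, and N5-N1 is a ring bond there too. The product carries no formal charges.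

The class is one in which two molecules become one; everything here is at B3LYP-D3(BJ)/def2-SVP in the gas phase, the geometries and harmonic frequencies too; both reaction energies are differences between the separate, relaxed molecules of the two sides, product side less reactant side; 298.15 K, every species an ideal gas at 1 atm. For this step the calculation gives a reaction energy of -78.1 kcal/mol in electronic energy and of -58.7 kcal/mol in free energy: its correction is +19.4 kcal/mol. Two molecules end as one, so free motion has turned into vibration: the entropy term alone comes to +15.3 kcal/mol; zero-point energy and thermal enthalpy make up the other +4.1 kcal/mol of the correction. Class aside, over 22,021 computed steps in which two molecules become one, none larger than 28 non-hydrogen atoms, the median correction is +18.1 kcal/mol, four in five from +16.1 kcal/mol to +19.7 kcal/mol; without a class to go by, the estimate is the electronic reaction energy plus 18.1 kcal/mol, give or take 2.0 kcal/mol. That count is mostly of cycloadditions, though, and a whole class of any kind can lie outside its margin, often at about 15 kcal/mol. Set apart as this class, 427 counted steps show a median correction of +18.3 kcal/mol, with +16.9 kcal/mol to +19.8 kcal/mol for four in five; the step told here stands inside that range. The finer rule puts the reaction energy in free energy of a further step of the class at its electronic reaction energy plus 18.3 kcal/mol, margin 1.5 kcal/mol (how far that range reaches from its median); such a margin covers the correction alone and says nothing of how accurate either reaction energy is. On this step, by the count of molecules alone, -78.1 kcal/mol plus 18.1 kcal/mol gives -60.0 kcal/mol, 1.3 kcal/mol from the computed -58.7 kcal/mol: inside the count's margin of 2.0 kcal/mol. With the class's median instead, -78.1 kcal/mol plus 18.3 kcal/mol makes -59.8 kcal/mol, 1.1 kcal/mol away from the computed -58.7 kcal/mol, inside the class's margin of 1.5 kcal/mol; here the class's rule comes nearer.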